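Notes to self, starting at the reactant end with every bond still as drawn. The reactant is `C/C=[CH:2]\[N+:7](=C\N)[O-:9]`. N7 carries the formal positive charge and has three neighbours: the propenyl carbon C2, the oxide oxygen O9 with its formal negative charge, and the carbon of the double bond that bears the amino group. The product is `C/C=[CH:2]\[O:9]/[N:7]=C\N`. There C2 sits on O9, and N7 keeps only O9 and its double bond to carbon, with the formal charges gone. The whole reaction is `C/C=[CH:2]\[N+:7](=C\N)[O-:9]>>C/C=[CH:2]\[O:9]/[N:7]=C\N`.

So the bookkeeping is short. C2-O9 forms. C2-N7 breaks. The bond between N7 and O9 is drawn single on both sides and stays, so C2 moves from one atom to its direct neighbour. The methyl end of the propenyl group and the amino end of the other arm are drawn the same on both sides.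

Questions to carry along the path. Does this happen in a single pass or is there a stop on the way? Where does the transition state lie? How high is it? And where does each of the two bonds reach the midpoint of its change?

Conventions, stated once so I do not have to puzzle over them later: unless something else is named, an energy here is an electronic energy at B3LYP-D3(BJ)/def2-SVP in the gas phase, and a barrier is counted from the minimum at the reactant end of the path. Also, the bond orders are of Wiberg's kind, in the IAO basis and the charges are IAO charges.

On the shape of the path, the path runs in one stage. That leaves one saddle point to locate.

Now walk along from the reactant side. The thing to watch is C2 between its two partners: how close O9 stands to it, and what N7 still holds. On the way up, at 23% of the stretch of the path in which the bonds change the electronic energy at B3LYP-D3(BJ)/def2-SVP in the gas phase is 46.4 kcal/mol above the minimum at the reactant end of the path, with C2-O9 at 1.79 Å (bond order 0.29), C2-N7 at 1.51 Å (0.83).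

Next question is where the top is. According to the calculation, the transition state comes at 36% of the stretch of the path in which the bonds change. In terms of the bonds, judged by how far the bond changes have come, the transition state is early.

For the two midpoints I take each bond by itself. C2-O9 reaches half of its change at 39% of the stretch of the path in which the bonds change. C2-N7 reaches half of its change at 49% of that stretch.

Then the far side of the saddle point. Same two things to look at: the length and bond order from C2 to O9, and what is left between C2 and N7. On this side, at 74% of the stretch of the path in which the bonds change the electronic energy at B3LYP-D3(BJ)/def2-SVP in the gas phase is 25.4 kcal/mol above the minimum at the reactant end of the path, with C2-O9 at 1.43 Å (bond order 0.91), C2-N7 at 1.86 Å (0.17).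

Last, the height. What does the shift of C2 from N7 to O9 cost at the saddle point? The path's own level yields a 50.7 kcal/mol barrier in electronic energy above the minimum at the reactant end of the path at B3LYP-D3(BJ)/def2-SVP in the gas phase. A single-point check on the same geometries comes out as a 51.0 kcal/mol barrier in electronic energy above the minimum at the reactant end of the path at ωB97M-V/def2-TZVP//B3LYP-D3(BJ)/def2-SVP in the gas phase.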